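The forecaster saw the structures and the bonds that change, and it saw no number of the calculation. A barrier and two lengths at the saddle point lay out of its sight. The reaction as drawn is `c1(Br)cccc(-c2cc(n[n:2]c2)NC(C)C)c1.c1c(ccc([CH2:4][Br:7])c1)F>>c1(NC(C)C)n[n+:2](cc(c1)-c1cc(ccc1)Br)[CH2:4]c1ccc(cc1)F.[Br-:7]`. The drawing shows a displacement of halide from an alkyl halide by a pyridine-type nitrogen.

What can be read off the drawing? The substrate has a six-membered ring with two adjacent nitrogens, and it carries an isopropylamino group and a bromophenyl group. N2 is the ring nitrogen that is not bonded to the carbon bearing the isopropylamino group. C4 is the methylene carbon of the fluorobenzyl bromide, bonded to Br7. N2-C4 forms and C4-Br7 breaks. In the product N2 bears a formal positive charge and Br7 is a bromide ion.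

How high should the barrier be? The forecaster reasoned that two neutral partners would become an ion pair, with only the attraction between the fragments to stabilise the charge. It expected the isopropylamino group to push density through the ring toward N2 (a mistake, since N2 is meta to that group and resonance donation reaches the other ring nitrogen instead) and to lower the barrier. It reasoned that conjugation at the benzylic carbon and a good bromide leaving group should lower it further. The forecaster expected some binding between the two partners to be lost at the saddle point, and that loss should raise the barrier.

What about the two lengths? The forecaster expected C4-Br7 to be stretched by the charge separation. It reasoned that a benzylic transition state should keep N2-C4 clearly longer than in the product.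

Where do the figures that test all this come from? The structures and energies rest on a neural network potential, OrbMol v2. In what follows, counting starts at the two partners' complex, in gas-phase electronic energy, save where noted.

So how high is the climb? The computation shows a 28.7 kcal/mol barrier. The blind guess of 21.0 kcal/mol for the barrier lay 7.7 kcal/mol too low. The path was traced from a single initial conformer.

Next come the bonds, where bond orders (Wiberg) and charges were taken from GFN2-xTB. Has charge moved between the partners? The substrate has given up charge at the transition state, and the fluorobenzyl bromide has taken up charge at the saddle point. How much of each bond is present at the saddle point? The structure there shows an N2-C4 bond order of 0.38 in the transition structure and a C4-Br7 bond order of 0.41.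

Distances remain to be checked, each against its yardstick. For the bond that forms, the product has an N2-C4 length of 1.48 Å at the path's end. The optimised saddle point has an N2-C4 separation of 1.94 Å at the saddle point. The forecast of 2.05 Å for N2-C4 came out 0.11 Å too long.

And the bond that breaks? The reactant has a C4-Br7 distance of 1.97 Å at the reactant end. The optimised saddle point has C4-Br7 measuring 2.60 Å at the transition state. The guess of 2.50 Å for C4-Br7 turned out 0.10 Å too short. The potential was built to copy ωB97M-V with def2-TZVPD.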